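The forecaster had the structures and the bonds that change, and it knew which level and medium were asked for; it saw no number of the calculation. The reaction as drawn is `O=C(c1ccc(cc1)Cl)C[CH:3][S:7][C@H](c1ccccc1)C.O(C(=O)[CH:1]=[CH2:9])C>>c1c([C@H](C)[S:7][C@H:3]([CH2:9][CH:1]C(OC)=O)CC(=O)c2ccc(Cl)cc2)cccc1`. In kind, the step is an addition of a carbon radical to an alkene bearing an acceptor group. In the substrate, C3 carries the unpaired electron and is bonded to S7 and to a methylene group that leads to the aryl ketone. In methyl acrylate, C1 bears the ester group and C9 is the terminal methylene carbon. In the product, C3-C9 is a new bond, C9-C1 turns into a single bond, and the unpaired electron stands on C1.

The forecaster reasoned that a lone pair on S7 would delocalise into the singly occupied orbital at C3. That should make the radical more stable and less reactive, and it should also make the radical clearly nucleophilic. The forecaster expected polar charge transfer into the ester-bearing alkene to help the transition state. The forecaster judged that the loss of the sulfur stabilisation and the substituents at C3 would push the barrier up, while the polar match and attack at the terminal carbon C9 would pull it down. The two effects should partly cancel. The forecaster assumed that the acrylate would bind to the aryl rings and the ketone of the substrate. It reasoned that this binding would be partly lost at the saddle point, and that the barrier would then exceed the intrinsic value. The forecaster expected an exothermic addition because a sigma bond would replace a pi bond and the new radical would be ester-stabilised. The forecaster pictured an early transition state that would sit somewhat later than for a simple reactive alkyl radical. It expected a C3-C9 distance typical of such additions.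

A neural network potential named OrbMol v2 supplied both geometries and energies. Throughout, gas-phase electronic energy is meant, counted from the partners' complex.

For the height of this step, the computation gives a barrier that comes to 7.7 kcal/mol, and the blind guess of 9.0 kcal/mol for the barrier was 1.3 kcal/mol too high. The step as drawn has a reaction energy that comes to -17.9 kcal/mol from the first minimum to the last. Just one starting conformer and arrangement of the partners was followed.

The geometries come next. The carbon-carbon bond of the alkene appears as C9-C1 at 1.32 Å in the path's first minimum, C9-C1 at 1.36 Å at the transition state and C9-C1 at 1.48 Å at the product end. On the sulfur side, the optimised structures have S7-C3 of length 1.70 Å at the start of the path, S7-C3 at 1.73 Å at the saddle point and S7-C3 at 1.82 Å in the path's last minimum. The new bond stands as C3-C9 at 1.55 Å at the end of the path. For the saddle point, the calculation places C3-C9 at 2.25 Å at the saddle point, and the guess of 2.29 Å for C3-C9 lay 0.04 Å too long. The potential was trained to match ωB97M-V in def2-TZVPD.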